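Let us start with the ring of atoms in which the bonds change, and read it off the step we have on the board: `[N-:2]=[N+:7]=[O:1].CCC[C:6]1=[CH:8]CCC1>>CCC[C@@:6]12CCC[C@@H:8]1[N:2]=[N:7][O:1]2`. At the saddle point the reacting atoms form a ring of five atoms: O1, N7, N2, C8 and C6. Nitrous oxide brings its oxygen O1 and its end nitrogen N2. The alkene brings C6, which carries the propyl chain, and C8, which carries a hydrogen. O1-C6 forms and N2-C8 forms. C6-C8 drops to a single bond, and O1-N7 drops to a single bond. The step drawn here, read from left to right, is a 1,3-dipolar cycloaddition of nitrous oxide to an alkene.

Two questions now stand on the board. How high does the saddle point lie above the separated molecules, and how far does that number differ from level to level? And what does each level give for the step as a whole?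

The saddle point and the minima on both sides are optimised at B3LYP-D3(BJ)/def2-SVP in gas phase, and every other level is a single point on those structures. For our numbers, what follows is electronic energy at B3LYP-D3(BJ)/def2-SVP in the gas phase, with each barrier counted from the separated molecules, wherever nothing else is named.

At the level of the geometry itself, the calculation gives a 20.5 kcal/mol barrier at B3LYP-D3(BJ)/def2-SVP in the gas phase, in electronic energy, above the separated molecules. We keep the structures, change the basis set and write down a 23.8 kcal/mol barrier at B3LYP-D3(BJ)/def2-TZVP//B3LYP-D3(BJ)/def2-SVP in the gas phase, in electronic energy, above the separated molecules. The next line on the board is a 24.0 kcal/mol barrier at B3LYP/6-31G(d)//B3LYP-D3(BJ)/def2-SVP in the gas phase, in electronic energy, above the separated molecules. Another functional enters with a 21.3 kcal/mol barrier at PBE0-D3(BJ)/def2-SVP//B3LYP-D3(BJ)/def2-SVP in the gas phase, in electronic energy, above the separated molecules. Then we come to a 26.1 kcal/mol barrier at ωB97M-V/def2-TZVP//B3LYP-D3(BJ)/def2-SVP in the gas phase, in electronic energy, above the separated molecules. The last entry for the saddle point is a 29.1 kcal/mol barrier at ωB97X-D/def2-TZVP//B3LYP-D3(BJ)/def2-SVP in the gas phase, in electronic energy, above the separated molecules.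

Now we turn to the two ends of the step, in the same order of levels. The geometry's own level has a reaction energy of -12.8 kcal/mol at B3LYP-D3(BJ)/def2-SVP in the gas phase, in electronic energy, between the separate, relaxed molecules of the two sides. Beside it we note a reaction energy of -8.6 kcal/mol at B3LYP-D3(BJ)/def2-TZVP//B3LYP-D3(BJ)/def2-SVP in the gas phase, in electronic energy, between the separate, relaxed molecules of the two sides. Our next line carries a reaction energy of -11.6 kcal/mol at B3LYP/6-31G(d)//B3LYP-D3(BJ)/def2-SVP in the gas phase, in electronic energy, between the separate, relaxed molecules of the two sides. After that we write a reaction energy of -17.4 kcal/mol at PBE0-D3(BJ)/def2-SVP//B3LYP-D3(BJ)/def2-SVP in the gas phase, in electronic energy, between the separate, relaxed molecules of the two sides. Then comes a reaction energy of -17.7 kcal/mol at ωB97M-V/def2-TZVP//B3LYP-D3(BJ)/def2-SVP in the gas phase, in electronic energy, between the separate, relaxed molecules of the two sides. We close this column with a reaction energy of -12.7 kcal/mol at ωB97X-D/def2-TZVP//B3LYP-D3(BJ)/def2-SVP in the gas phase, in electronic energy, between the separate, relaxed molecules of the two sides.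

Let us go back to the saddle point and take each level against the geometry's own, once more in the same order. For the change of basis set, set against B3LYP-D3(BJ)/def2-SVP, B3LYP-D3(BJ)/def2-TZVP//B3LYP-D3(BJ)/def2-SVP raises the barrier, counted from the separated molecules, by 3.3 kcal/mol; both barriers are in electronic energy in the gas phase. On the next line, set against B3LYP-D3(BJ)/def2-SVP, B3LYP/6-31G(d)//B3LYP-D3(BJ)/def2-SVP raises the barrier, counted from the separated molecules, by 3.5 kcal/mol; both barriers are in electronic energy in the gas phase. With the other functional, set against B3LYP-D3(BJ)/def2-SVP, PBE0-D3(BJ)/def2-SVP//B3LYP-D3(BJ)/def2-SVP moves the barrier, counted from the separated molecules, by 0.8 kcal/mol: the two values count as about the same; both barriers are in electronic energy in the gas phase. Moving down the board, set against B3LYP-D3(BJ)/def2-SVP, ωB97M-V/def2-TZVP//B3LYP-D3(BJ)/def2-SVP raises the barrier, counted from the separated molecules, by 5.6 kcal/mol; both barriers are in electronic energy in the gas phase. On our final line, set against B3LYP-D3(BJ)/def2-SVP, ωB97X-D/def2-TZVP//B3LYP-D3(BJ)/def2-SVP raises the barrier, counted from the separated molecules, by 8.6 kcal/mol; both barriers are in electronic energy in the gas phase.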